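How far along its path does the saddle point of this step lie, and where does that stand among steps of its kind?

Let us begin at the drawing and ask what sits on the reacting atoms: `Oc1ccc([C@H:5]2[CH:1]=[CH:2][CH2:6]2)cc1>>Oc1ccc(/[CH:5]=[CH:1]\[CH:2]=[CH2:6])cc1`. C5 carries the one substituent of the step, a hydroxyphenyl group, joined through a carbon of the benzene ring. The hydroxyl group stands para to that link, on the opposite corner of the benzene ring, and its oxygen is attached to no reacting atom. Beside the aryl group, C5 has one hydrogen and two ring neighbours, C1 and C6, and it is drawn as a stereocentre. C1 and C2 each carry one hydrogen and nothing else. C6 is a plain methylene with two hydrogens.

As drawn, from left to right, this step is an electrocyclic ring opening of a cyclobutene.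

Now follow the atoms from left to right. The reactant is a phenol with a cyclobutene on its para position: a four-membered ring of carbons with one double bond. Around that ring the atoms run C5, C1, C2, C6 and back to C5. The product is an open chain of the same four carbons, a diene, with the hydroxyphenyl group at one end and a methylene at the other.

One bond breaks: C5-C6 breaks, and the ring opens there. No pair of atoms that stands apart in the reactant becomes bonded in the product. The other three changes are changes of order between atoms that stay joined. C5-C1 rises to a double bond. C2-C6 rises to a double bond. C1-C2 drops to a single bond.

The drawn product has the aryl group and C2 on the same side of the new C5-C1 double bond. The stereocentre at C5 is gone: in the product C5 bears the aryl group, one hydrogen and C1. C6 ends as the terminal methylene, still with its two hydrogens. Each carbon of the chain keeps its hydrogens, and the benzene ring and its hydroxyl group are drawn alike on both sides.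

Counted from the minimum at the reactant end of the path, the energies are electronic, at B3LYP-D3(BJ)/def2-SVP in the gas phase; how far a bond has come is measured by the share made of its change in Wiberg bond order from end to end of the path. 35.9 kcal/mol is the barrier, -10.2 kcal/mol the reaction energy. The saddle point in numbers: C5-C6 2.21 Å (bond order 0.55). At the saddle point the breaking bond has come 46% of its way; its class, 210 steps computed alike, has a median of 45%, with eight of ten from 41% to 49%: this step lies inside that span. Halved at the median of their reaction energies, -9.5 kcal/mol, these steps show a median of 46% at the saddle points of the more downhill half and of 43% in the other half: 3 points apart, the more downhill half the further along, but step by step no tie bears it out (a correlation of +0.08 between reaction energy and progress): in this class the two halves do not part clearly; this step is of the more downhill half. Beside two other classes computed alike, from the most downhill on, each with its median reaction energy and the median of how far the bonds have come at its saddle points: 274 steps of the kind a retro-Diels-Alder loss of dinitrogen from a 3,6-dihydropyridazine to a diene: -31.5 kcal/mol, 38%; 165 steps of the kind a hetero-Diels-Alder reaction of a heterodiene with an alkene: -29.0 kcal/mol, 35%; this step's own class, 210 steps: -9.5 kcal/mol, 45%. A next step of this step's class has 4 points to allow for around the class's median: eight of ten or more of its steps keep within that.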